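`CC[N+:7](=[CH2:4])[O-:6].C1[CH:3]=[CH:8]1`

Each of the two reactions starts from a chain of three atoms, C4, N7 and O6, and from the same small ring, cyclopropene, `[CH:8]1=[CH:3]C1`. C4 is a methylene end joined to N7 by a double bond, N7 carries the formal positive charge, and O6 carries the formal negative charge. In `[CH2:4]=[N+:7]([O-:6])CC` an ethyl group stands on N7; in `C=[N+]([O-])c1ccccc1` a phenyl group stands there. Nothing else differs.

Where does that group sit relative to the reacting atoms? C3 and C8, the two doubly bonded carbons of the small ring, meet the ends of the chain: C4-C3 forms at one end, O6-C8 forms at the other, and a ring of five atoms closes. N7 is the middle atom of the chain and takes neither new bond. The changed group sits on that middle atom, next to C4 and O6, the two chain atoms that gain a bond.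

What should the change do to the barrier? The ethyl group should only donate mildly. The forecaster reasoned that the phenyl group would conjugate with the carbon-nitrogen double bond and stabilize the starting nitrone. It thought this conjugation would be largely lost at the transition state. Stabilizing the reactant more than the transition state should raise the barrier. The forecaster concluded that the ethyl member would have the lower barrier, and it guessed the size of the gap.

What follows is electronic energy at ωB97M-V/def2-TZVP on geometries from B3LYP-D3(BJ)/def2-SVP in the gas phase wherever nothing else is named, with each barrier counted from the separated molecules. The blind forecast that the ethyl member would have the lower barrier does not hold: the barrier in electronic energy above the separated molecules at ωB97M-V/def2-TZVP//B3LYP-D3(BJ)/def2-SVP in the gas phase for the phenyl member, 3.2 kcal/mol, is lower than that for the ethyl member, 6.5 kcal/mol. On the size of the gap, the blind forecast of 1.5 kcal/mol for the gap by which the ethyl member would lie below the other, both barriers taken in electronic energy above the separated molecules at ωB97M-V/def2-TZVP//B3LYP-D3(BJ)/def2-SVP in the gas phase, came out 4.8 kcal/mol too large.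

How large is the effect of the group, read from one member to the other? The barrier in electronic energy above the separated molecules at ωB97M-V/def2-TZVP//B3LYP-D3(BJ)/def2-SVP in the gas phase of the phenyl member lies 3.3 kcal/mol below that of the ethyl member. For the method that supplied the geometries, the barrier in electronic energy above the separated molecules at B3LYP-D3(BJ)/def2-SVP in the gas phase for the ethyl member, 1.9 kcal/mol, is higher than that for the phenyl member, -1.8 kcal/mol.

Take C4-C3, the new bond at the methylene end, and ask how long it is at each saddle point. C4-C3 at the transition state of the phenyl member, 2.34 Å, is longer than that bond at the transition state of the ethyl member, 2.26 Å. How far has that bond come? By bond order is meant the Wiberg bond order in the IAO basis, at B3LYP-D3(BJ)/def2-SVP. The share of its change in bond order that C4-C3 has made at the transition state of the ethyl member, 30%, is larger than that at the transition state of the phenyl member, 24%.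

The same two questions go to O6-C8, the new bond at the oxygen end. O6-C8 at the transition state of the ethyl member, 2.22 Å, is shorter than that bond at the transition state of the phenyl member, 2.29 Å. As for its progress, O6-C8 has made 26% of its change in bond order at the transition state of the ethyl member, and O6-C8 has made 21% of its change in bond order at the transition state of the phenyl member.

How evenly do the two new bonds grow within each member? At the transition state of the ethyl member, C4-C3 and O6-C8 are about equally far along, and at the transition state of the phenyl member, C4-C3 and O6-C8 are about equally far along. And where along the path do the saddle points stand? The transition state is early in both members.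

Where does the step end? In each member the chain and the small ring have become one molecule with two fused rings, `CC[N:7]1[CH2:4][C@H:3]2C[C@H:8]2[O:6]1` and `c1ccc([N:7]2[CH2:4][C@@H:3]3C[C@@H:8]3[O:6]2)cc1`, with the group still on N7. Between the two sides of the step, the reaction energy in electronic energy between the separate, relaxed molecules of the two sides at ωB97M-V/def2-TZVP//B3LYP-D3(BJ)/def2-SVP in the gas phase for the ethyl member, -58.9 kcal/mol, is higher than that for the phenyl member, -63.1 kcal/mol.

And the O6-C8 distance at the transition state, how does it go with the barrier?

In this pair the lower barrier in electronic energy above the separated molecules at ωB97M-V/def2-TZVP//B3LYP-D3(BJ)/def2-SVP in the gas phase goes with the longer O6-C8 distance at the transition state.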